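Which bonds have to be made and which broken when `C/[N+:7]([CH2-:5])=[CH:4]\[C:9](C)=O.C[C:1]#[CH:6]>>C[N:7]1[CH2:5][CH:6]=[C:1](C)[C@H:4]1[C:9](C)=O` runs from left to right?

As drawn, from left to right, this step is a 1,3-dipolar cycloaddition of an azomethine ylide to an alkyne. Two bonds have to be made, C4-C1 and C5-C6, and in the structures as drawn no bond breaks outright. The C1-C6 triple bond of the alkyne also changes: it drops to a double bond. Let us see where these atoms sit in each partner.

The ylide `[CH2-:5]/[N+:7](C)=[CH:4]/[C:9](C)=O` has a chain of three atoms, C5, N7 and C4, with a formal negative charge on C5 and a formal positive charge on N7. C5 is a methylene end with two hydrogens. N7 bears a methyl group and is double-bonded to C4. C4 bears one hydrogen and an acetyl group, attached through its carbonyl carbon C9.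

The alkyne `[CH:6]#[C:1]C` is propyne. Its two reacting atoms are C6, the terminal carbon with one hydrogen, and C1, which bears a methyl group. As drawn, then, the new bonds join the acetyl-bearing C4 to the methyl-bearing C1, and the methylene end C5 to the hydrogen-bearing C6.

In the product `C[C:9](=O)[C@@H:4]1[C:1](C)=[CH:6][CH2:5][N:7]1C`, what is new is a five-membered ring of N7, C5, C6, C1 and C4. Both formal charges are gone, and N7 is a neutral ring nitrogen. The ring's one double bond lies between C1 and C6. C4 is a saturated ring carbon and a stereocentre, drawn in a single configuration, and it keeps its hydrogen and its acetyl group.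

Both barriers are electronic energies in the gas phase, counted from the separated molecules, on geometries from B3LYP-D3(BJ)/def2-SVP. +3.4 kcal/mol: by so much this step's barrier moves from B3LYP-D3(BJ)/def2-SVP, 2.9 kcal/mol, to ωB97M-V/def2-TZVP, 6.3 kcal/mol. Eight of ten of the 49 steps of its class computed alike show a move between +2.2 kcal/mol and +3.4 kcal/mol, with a median of +2.6 kcal/mol: this step lies at the upper edge of that span. In eight of ten or more of these steps the class's median, added to the barrier at B3LYP-D3(BJ)/def2-SVP, gave the barrier at ωB97M-V/def2-TZVP to within 0.8 kcal/mol: on a next step of the class computed alike allow for that much. On this step itself 2.9 kcal/mol with the median added gives 5.5 kcal/mol, 0.8 kcal/mol from the 6.3 kcal/mol at ωB97M-V/def2-TZVP: within that allowance; without the median added the miss is 3.4 kcal/mol; this step is one of the 49 steps counted.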